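Notes to self on one cycloaddition, `Cl[C:6]#[N+:3][O-:5].C[C:9]1=[CH:1]CCC1=O>>C[C@:9]12C(=O)CC[C@H:1]1[C:6](Cl)=[N:3][O:5]2`. Start with what sits around the reacting atoms. In `Cl[C:6]#[N+:3][O-:5]` the carbon C6 carries a chlorine and is joined to N3, which bears the formal positive charge; O5 at the other end bears the negative one. In `C[C:9]1=[CH:1]CCC1=O` the ring double bond runs between C1 and C9. C9 carries a methyl group and sits next to the ketone carbon, while C1 has one hydrogen and a ring methylene as neighbour. C6-C1 forms and O5-C9 forms, so an isoxazoline ring closes onto the cyclopentanone, giving `C[C@@:9]12[O:5][N:3]=[C:6](Cl)[C@@H:1]1CCC2=O` with C9 bonded to four non-hydrogen atoms. The reacting atoms C6, N3, O5, C9 and C1 make a ring of five atoms at the transition state.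

Before looking at any number, the forecast made from the structures alone. The forecaster reasoned that the carbonyl group pulls density from C1, where C6 attaches. It reasoned that the methyl group on C9 should make the approach tighter and push the barrier up against a plain alkene. The forecaster thought the chlorine would change little. It expected the penalty at C9 to be roughly cancelled by a favourable polarity of the two partners toward each other, which should leave the barrier near that of simple alkenes, though it was probably mistaken about the polarity, since this orientation joins the electrophilic ends, C6 and C1. For the reaction energy, the forecaster argued that trading two pi bonds for two sigma bonds should release a lot of energy. It expected the loss of enone conjugation and the quaternary centre to trim that release.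

Convention for everything below: what follows is electronic energy at ωB97M-V/def2-TZVP on geometries from B3LYP-D3(BJ)/def2-SVP in the gas phase wherever nothing else is named, with each barrier counted from the separated molecules. For the saddle point the calculation gives a barrier of 9.7 kcal/mol in electronic energy above the separated molecules at ωB97M-V/def2-TZVP//B3LYP-D3(BJ)/def2-SVP in the gas phase. On the height of the climb, the blind forecast of 14.0 kcal/mol for the barrier in electronic energy above the separated molecules at ωB97M-V/def2-TZVP//B3LYP-D3(BJ)/def2-SVP in the gas phase came out 4.3 kcal/mol too high. The product side comes out with a -55.1 kcal/mol reaction energy in electronic energy between the separate, relaxed molecules of the two sides at ωB97M-V/def2-TZVP//B3LYP-D3(BJ)/def2-SVP in the gas phase. The blind forecast of -42.0 kcal/mol for the reaction energy in electronic energy between the separate, relaxed molecules of the two sides at ωB97M-V/def2-TZVP//B3LYP-D3(BJ)/def2-SVP in the gas phase came out 13.1 kcal/mol too high.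

Now the same saddle point quoted at other levels: on the geometries optimised at B3LYP-D3(BJ)/def2-SVP, the saddle point's and those of the minima on both sides, the barrier in electronic energy above the separated molecules in the gas phase comes to 3.9 kcal/mol at B3LYP-D3(BJ)/def2-SVP, 9.1 kcal/mol at M06-2X/6-311+G(d,p), 8.6 kcal/mol at ωB97X-D/def2-SVP and 9.7 kcal/mol at ωB97M-V/def2-TZVP. Against the geometry's own level, set against B3LYP-D3(BJ)/def2-SVP, M06-2X/6-311+G(d,p)//B3LYP-D3(BJ)/def2-SVP raises the barrier, counted from the separated molecules, by 5.2 kcal/mol, both in electronic energy in the gas phase. Likewise, set against B3LYP-D3(BJ)/def2-SVP, ωB97X-D/def2-SVP//B3LYP-D3(BJ)/def2-SVP raises the barrier, counted from the separated molecules, by 4.6 kcal/mol, both in electronic energy in the gas phase.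

Medium comes at the end. For acetonitrile, going from the gas phase to the SMD (solvation model based on density) continuum model of acetonitrile at B3LYP-D3(BJ)/def2-SVP, in electronic energy, moves the barrier, counted from the separated molecules, by 0.3 kcal/mol, which counts as about the same. For toluene, going from the gas phase to the SMD (solvation model based on density) continuum model of toluene at B3LYP-D3(BJ)/def2-SVP, in electronic energy, moves the barrier, counted from the separated molecules, by 0.9 kcal/mol, which counts as about the same.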